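`C[N:3]([CH:9]=[O:7])[SiH:2](C)C>>C/[N:3]=[CH:9]/[O:7][SiH:2](C)C`

`C[N:3]([C:9](c1ccccc1Cl)=[O:7])[SiH:2](C)C>>C/[N:3]=[C:9](\c1ccccc1Cl)[O:7][SiH:2](C)C`

Each of the two reactions drawn here, read from left to right, is a 1,3-shift of a silyl group from nitrogen to oxygen.

The single change between the two structures lies on C9: the hydrogen member carries a hydrogen atom there, the 2-chlorophenyl member a phenyl ring whose chlorine stands on the ring carbon adjacent to the one bonded to C9. Everything else is common to the two reactants. Each is an amide whose nitrogen, N3, bears a methyl group and a dimethylsilyl group; the silicon atom, Si2, carries two methyl groups and one hydrogen, and C9 is the carbonyl carbon, doubly bonded to O7. The hydrogen member starts from a formamide, the 2-chlorophenyl member from a benzamide. In both reactions the Si2-O7 bond forms and the Si2-N3 bond breaks. N3-C9 rises to a double bond, and C9-O7 drops to a single bond. The changed group stands on the atom between the two ends of the shift, one bond from N3 and one from O7, and its own link to C9 is neither formed nor broken. Each product is a silyl imidate, in which O7 links C9 to the dimethylsilyl group and N3 keeps its methyl group.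

Either member's barrier starts from the reactant at its lowest located minimum; each structure is the one optimised in the gas phase, with the solvent model added by a single-point calculation; all barriers here are electronic energies from one level, B3LYP-D3(BJ)/def2-SVP; two barriers that lie 1.0 kcal/mol or less apart count as too close to call. The hydrogen member comes to a barrier of 20.0 kcal/mol in the gas phase, the 2-chlorophenyl member to one of 16.0 kcal/mol; the gap is 4.0 kcal/mol, and the lower barrier is the 2-chlorophenyl member's. In a conductor-like polarizable continuum model of toluene, the hydrogen member has a barrier of 19.9 kcal/mol and the 2-chlorophenyl member one of 16.5 kcal/mol: the two lie 3.4 kcal/mol apart, and the 2-chlorophenyl member has the lower barrier. From the gas phase to the conductor-like model of toluene the hydrogen member's barrier moves by -0.1 kcal/mol and the 2-chlorophenyl member's by +0.5 kcal/mol: the gap (the 2-chlorophenyl member's barrier less the hydrogen member's) goes from -4.0 kcal/mol to -3.4 kcal/mol and so moves by 0.6 kcal/mol. For the 244 pairs counted in this class, which 171 reactions make up, barriers move by 0.4 kcal/mol in the median, gaps by 0.1 kcal/mol, each taken without its sign; in eight of ten pairs the gap moves by 0.3 kcal/mol at most; 162 of the pairs have a gap that is called in the gas phase: in the conductor-like model of toluene the order is kept in 155 of these, turned round in none and too close to call in 7; this pair is among those counted. For a further pair of this class, take the gap in the gas phase as the estimate of the gap in the conductor-like model of toluene, usually to within 0.3 kcal/mol; against a gap's 0.1 kcal/mol, a barrier's own median move is 0.4 kcal/mol: twice as much or more; the 0.3 kcal/mol comes from the spread of the gaps' moves and says nothing of the error of the continuum model. For this pair the gap's move is 0.6 kcal/mol: beyond the 0.3 kcal/mol that covers eight cases of ten; the pair's order holds: the 2-chlorophenyl member has the lower barrier in the gas phase and in the conductor-like model of toluene.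

How often such an estimate holds was counted on some computed cases of the class; for further cases it may hold less often.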